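A: Start at the two bridgehead carbons in this reaction: `N#C[C:4]1=[C:1](C#N)[C@@:9]2(c3ccc(Br)cc3)[CH:3]=[CH:2][C@@H:11]1[CH2:10][CH2:5]2>>N#C[c:4]1[c:1](C#N)[c:9](-c2ccc(Br)cc2)[cH:3][cH:2][cH:11]1.[CH2:10]=[CH2:5]`. C9 carries a bromophenyl group and C11 carries a hydrogen, and each has a carbon bearing a cyano group beside it, C1 next to C9 and C4 next to C11.

B: What joins the two bridgeheads?

A: Three bridges of two carbons each. C1-C4 is a double bond with both cyano groups on it, C2-C3 is a double bond with a hydrogen on each carbon, and C10-C5 is a single bond between two methylene groups, with C5 attached to C9 and C10 attached to C11.

B: Which ring of the reactant becomes the ring of `N#Cc1cccc(-c2ccc(Br)cc2)c1C#N` that carries the cyano groups?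

A: The ring of six carbons running C9, C1, C4, C11, C2, C3. It already holds two double bonds, and C9 and C11 are its two saturated positions.

B: What stands in the way?

A: The saturated bridge. C9-C5 and C11-C10 tie it to those two positions, and both break in the same step.

B: What becomes of the bridge?

A: It leaves as `[CH2:10]=[CH2:5]`. C10-C5 rises to a double bond.

B: Where do the substituents end up?

A: Every group stays on its carbon. The cyano groups stand on neighbouring ring carbons, C1 and C4, and the bromophenyl group on C9 stands beside C1, so the product has three substituents in a row. C11, C2 and C3 each keep their hydrogen.

B: So C9 and C11 are stereocentres in the reactant, and neither is one in the product. Read as a whole, this is the reverse of a Diels-Alder addition of ethene. How high is the barrier?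

A: Energies are electronic, at B3LYP-D3(BJ)/def2-SVP; the barrier is counted from the minimum at the reactant end of the path; each number in a solvent rests on single points at the gas-phase geometries and is set against the gas phase; 0.5 kcal/mol or less counts as about the same. The calculation gives the loss of ethene a barrier of 28.2 kcal/mol in the gas phase.

B: In acetonitrile the conductor-like model lowers the barrier by 0.9 kcal/mol and SMD lowers it by 0.5 kcal/mol: the second counts as about the same as in the gas phase.

A: In toluene the conductor-like model lowers the barrier by 0.5 kcal/mol and SMD raises it by 0.1 kcal/mol: both count as about the same as in the gas phase.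

B: Acetonitrile and toluene leave the barrier about where the other does, 0.4 kcal/mol apart, both in the conductor-like model.

A: The charges are IAO charges.

B: The labelled atoms are C1, C2, C3, C4, C9 and C11 in the ring that the product keeps, and C5 and C10 in the bridge; C9-C5 and C11-C10 break, C10-C5 rises to a double bond, C9-C1, C9-C3, C4-C11 and C11-C2 gain double-bond character, and C1-C4 and C2-C3 lose double-bond character.

A: The labelled atoms bear about as much charge, whatever its sign, at the transition state as at the reactant end of the path. Take 100 steps computed alike whose labelled atoms bear about as much charge, signs aside, at the transition state: acetonitrile in the conductor-like model lowers the barrier in 46 of them, leaves it about the same in 36 and raises it in 18; this step is among the 46 with the lower barrier; in SMD acetonitrile leaves this step's barrier about the same.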